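What can be read off the drawing before any energy is asked for? The reactant `N[C:9](=[C:5]=O)[N:7]=[C:8]=O` is an open chain. C9 stands in the middle and carries three things: an amino group, the ketene carbon C5 with its terminal oxygen, and the nitrogen N7. N7 in turn is joined to C8, the carbon of the isocyanate group, which also ends in an oxygen. C5 and C8 are therefore the two ends of the chain C5, C9, N7, C8. In the product `N[c:9]1[c:5](=O)[c:8](=O)[n:7]1` these ends are joined. The bond C8-C5 forms, and the drawn ring has four members, with a carbonyl oxygen on each of C5 and C8 and the amino group still on C9.

What would somebody say who had only these drawings? The forecaster reasoned that C5 and C8 are both electrophilic carbons, so that joining them should be costly. It thought that the amino group on C9 would push density toward C5 and ease the pairing, but that this help could remove only part of the cost. The forecaster argued that closing a small ring from linear centres and giving up the delocalisation of the chain should make the product poor in energy. From this it inferred that the barrier would be high and that the transition state should look like the product. The forecaster pictured the shift of the double bonds as going hand in hand with the new bond, so that the path would show a single rise and a single descent.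

Now the path itself. A convention has to be fixed: unless something else is named, an energy here is an electronic energy at B3LYP-D3(BJ)/def2-SVP in the gas phase, and a barrier is counted from the minimum at the reactant end of the path. A second one is needed for the bonds: charges are IAO charges and bond orders are Wiberg bond orders in the IAO basis.

Where does the top of the path lie, and how close are the two chain ends there? In the calculation, 14% into the stretch of the path in which the bonds change, the electronic energy at B3LYP-D3(BJ)/def2-SVP in the gas phase stands at 22.4 kcal/mol above the minimum at the reactant end of the path; C8-C5 is 2.35 Å long (bond order 0.20). This point is the saddle point, where the reacting atoms make a ring of four atoms, and the climb amounts to a barrier of 22.4 kcal/mol in electronic energy above the minimum at the reactant end of the path at B3LYP-D3(BJ)/def2-SVP in the gas phase. Does a different functional with a bigger basis change the height? On the same geometries the computed answer is a barrier of 22.3 kcal/mol in electronic energy above the minimum at the reactant end of the path at ωB97M-V/def2-TZVP//B3LYP-D3(BJ)/def2-SVP in the gas phase. On the height, then: the blind forecast of 38.0 kcal/mol for the barrier in electronic energy above the minimum at the reactant end of the path at B3LYP-D3(BJ)/def2-SVP in the gas phase came out 15.6 kcal/mol too high.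

How is the saddle point placed relative to the bond changes? The blind forecast that the transition state would be late does not hold: judged by how far the bond changes have come, the transition state is early.

What remains to be seen is the new bond on the product side of the top, and the energy that goes with it. Looking at the separation of C5 and C8 again, 75% into the stretch of the path in which the bonds change, the electronic energy at B3LYP-D3(BJ)/def2-SVP in the gas phase stands at 0.5 kcal/mol above the minimum at the reactant end of the path; C8-C5 is 1.77 Å long (bond order 0.70). At this level, and counted from that minimum, the product side thus lies lower in energy than the forecaster expected.

Is there any pause or second act between these points? As to the course of the path, the blind forecast that the path would run in one stage holds: along the path the bonds change in one stage.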